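A: Two bonds are at stake in `CC(=O)c1ccc(/[CH:2]=[CH:7]/[CH2:8][SiH2:5]C)cc1>>CC(=O)c1ccc([C@H:2]([SiH2:5]C)[CH:7]=[CH2:8])cc1`: Si5-C2 forms and Si5-C8 breaks. As drawn, from left to right, this step is a 1,3-silyl shift of an allylsilane.

B: So the silicon leaves C8 and ends up on C2, the carbon that carries the aryl ring. What happens to the three-carbon chain that it crosses?

A: C7-C2 drops to a single bond and C8-C7 rises to a double bond. C8 becomes the methylene end of a vinyl group. C2 holds four different groups in the product: hydrogen, silicon, vinyl and aryl. The silicon keeps its methyl group and its two hydrogens, and the ring with its acetyl group is drawn alike on both sides.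

B: Then let me put the open questions. How high is the saddle point that carries the silicon across? From which starting point is that height counted? And how far does the number move when the geometries stay and the method changes?

A: We need a convention for the count: unless something else is named, an energy here is an electronic energy at ωB97M-V/def2-TZVP on geometries from B3LYP-D3(BJ)/def2-SVP in the gas phase, and a barrier is counted from the reactant at its lowest located minimum. For this step the calculation gives a barrier in electronic energy above the reactant at its lowest located minimum at ωB97M-V/def2-TZVP//B3LYP-D3(BJ)/def2-SVP in the gas phase that comes to 46.1 kcal/mol.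

B: That count starts from the lowest minimum of the reactant. What about the minimum that the path itself runs down to on the reactant side?

A: The path itself shows a barrier in electronic energy above the minimum at the reactant end of the path at ωB97M-V/def2-TZVP//B3LYP-D3(BJ)/def2-SVP in the gas phase that comes to 45.5 kcal/mol.

B: Now the methods. Can you set them side by side, with the zero back at the lowest minimum?

A: Yes: on the geometries optimised at B3LYP-D3(BJ)/def2-SVP, the saddle point's and those of the minima on both sides, the barrier in electronic energy above the reactant at its lowest located minimum in the gas phase comes to 46.4 kcal/mol at B3LYP-D3(BJ)/def2-SVP, 48.7 kcal/mol at B3LYP/6-31G(d), 46.1 kcal/mol at M06-2X/6-31G(d), 44.1 kcal/mol at M06-2X/def2-TZVP and 46.1 kcal/mol at ωB97M-V/def2-TZVP.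

B: And each one measured against the method that made the geometries?

A: Take them one at a time. Set against B3LYP-D3(BJ)/def2-SVP, B3LYP/6-31G(d)//B3LYP-D3(BJ)/def2-SVP raises the barrier, counted from the reactant at its lowest located minimum, by 2.3 kcal/mol, both in electronic energy in the gas phase.

B: The next one?

A: Set against B3LYP-D3(BJ)/def2-SVP, M06-2X/6-31G(d)//B3LYP-D3(BJ)/def2-SVP moves the barrier, counted from the reactant at its lowest located minimum, by 0.3 kcal/mol, which counts as about the same, both in electronic energy in the gas phase.

B: And the last?

A: Set against B3LYP-D3(BJ)/def2-SVP, M06-2X/def2-TZVP//B3LYP-D3(BJ)/def2-SVP lowers the barrier, counted from the reactant at its lowest located minimum, by 2.3 kcal/mol, both in electronic energy in the gas phase.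

B: Where does the step lead, once the silicon sits on C2?

A: The step ends with a reaction energy of 4.0 kcal/mol in electronic energy between the minima at the two ends of the path at ωB97M-V/def2-TZVP//B3LYP-D3(BJ)/def2-SVP in the gas phase. The path also shows a reaction energy of 5.7 kcal/mol in electronic energy between the minima at the two ends of the path at B3LYP-D3(BJ)/def2-SVP in the gas phase.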